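`C[C@H:1]1[CH:6]=[C:7](c2ccccc2)[CH2:9][O:8][C:5]1=O>>C/[CH:1]=[CH:6]\[C:7](c1ccccc1)=[CH2:9].O=[C:5]=[O:8]`

`C[C@@H:1]1[CH:6]=[C:7](C(F)(F)F)[CH2:9][O:8][C:5]1=O>>C/[CH:1]=[CH:6]\[C:7](C(F)(F)F)=[CH2:9].O=[C:5]=[O:8]`

The two reactions shown share their class: either one, taken from left to right as drawn, is a retro-hetero-Diels-Alder loss of carbon dioxide from a 3,6-dihydro-2-pyranone to a diene.

The phenyl member and the trifluoromethyl member each start from one molecule with a six-membered ring and end as two molecules, and the atom labels mean the same thing in both. On the left-hand side of each stands the ring ester: C1 bears the methyl group, C5 is the carbonyl carbon, O8 is the ring oxygen, and C6 and C7 are joined by the ring double bond. On the right-hand side stand an open-chain diene and carbon dioxide, the latter made up of C5, O8 and the carbonyl oxygen. Two bonds are gone: C1-C5 breaks and C9-O8 breaks. C1-C6 rises to a double bond, and so does C7-C9. O8-C5 rises to a double bond as well. C6-C7 drops to a single bond. The one group changed is the substituent on C7: phenyl in the phenyl member, trifluoromethyl in the trifluoromethyl member. It sits directly on an atom whose bonds change, on C7 on both sides: in the ring on the left, and on an inner carbon of the diene on the right, next to C6 and C9.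

The level B3LYP-D3(BJ)/def2-SVP and electronic energy are common to the four reaction energies; structures are not part of the comparison: reactants and products are the gas-phase ones in both media; a difference of 1.0 kcal/mol or less is too close to call; above that, the lower reaction energy is the more negative or less positive one; one definition serves both members: right-hand side less left-hand side, taken between the separate, relaxed molecules of the two sides.

The reaction energies in the gas phase are 4.0 kcal/mol (the phenyl member) and 3.4 kcal/mol (the trifluoromethyl member); the two differ by 0.6 kcal/mol: too close to call.

For the reaction energy in a conductor-like polarizable continuum model of acetonitrile the calculation returns 7.8 kcal/mol for the phenyl member and 6.6 kcal/mol for the trifluoromethyl member: a difference of 1.2 kcal/mol, and the trifluoromethyl member lies lower.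

The trifluoromethyl member's reaction energy less the phenyl member's equals the energy of an exchange on paper, in which the trifluoromethyl member's reaction runs forwards and the phenyl member's backwards.

The step from the gas phase to the conductor-like model of acetonitrile changes the reaction energy of the phenyl member by +3.8 kcal/mol and that of the trifluoromethyl member by +3.2 kcal/mol; with its sign, the difference is -0.6 kcal/mol before and -1.2 kcal/mol after the change, 0.6 kcal/mol apart.

Within the class (300 counted pairs from 247 reactions), this change of medium shifts a reaction energy by 3.2 kcal/mol and the difference within a pair by 0.5 kcal/mol, median sizes; in eight pairs out of ten the difference changes by at most 1.0 kcal/mol; ranking is possible in the gas phase for 215 pairs: in the conductor-like model of acetonitrile the ranking comes out the same in 198, opposite in 1, too close to call in 16; this pair was itself counted.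

In the case of one more pair from this class, no correction is applied: the difference in the gas phase is taken over in the conductor-like model of acetonitrile, and eight times out of ten that misses by 1.0 kcal/mol or less; the lower member stays the lower in 198 of 215 pairs that can be ranked; for a single reaction energy the median shift is 3.2 kcal/mol, two times the difference's 0.5 kcal/mol or more; agreement between the two settings is counted; the accuracy of the continuum model is a separate matter.

This pair's own difference changes by 0.6 kcal/mol between the two settings, within the rule's 1.0 kcal/mol; in the gas phase no lower member can be named, while in the conductor-like model of acetonitrile the trifluoromethyl member lies lower.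

How often such an estimate holds was counted on some computed cases of the class; for further cases it may hold less often.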